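What has to be made and broken when the two molecules of `CC(=O)[C:1]#[N+:5][O-:2].C/[N:8]=[CH:7]/CCC#N>>CC(=O)[C:1]1=[N:5][O:2][C@H:7](CCC#N)[N:8]1C` combine, and what barrier does the calculation give for that step?

As drawn, from left to right, this step is a 1,3-dipolar cycloaddition of a nitrile oxide to an imine.

C1-N8 and O2-C7 have to be made; neither exists in the reactants. No bond is drawn as broken. C1-N5 drops from a triple to a double bond, and N8-C7 drops from a double to a single bond. N5-O2 is drawn single on both sides.

The nitrile oxide `CC(=O)[C:1]#[N+:5][O-:2]` has C1 triply bonded to N5 and N5 singly bonded to O2. N5 carries the formal positive charge and O2 the formal negative charge. C1 also bears an acetyl group. The imine `C/[N:8]=[CH:7]/CCC#N` has N8 doubly bonded to C7. N8 bears a methyl group. C7 bears one hydrogen and a chain of two methylene groups ending in a cyano group. The ketone carbonyl and the cyano group are drawn alike on both sides, and neither belongs to the bonds that change. The two ends of the nitrile oxide unit are C1 and O2, and the two ends of the imine bond are N8 and C7. As drawn, C1 pairs with N8 and O2 pairs with C7. At the saddle point the reacting atoms form a ring of five atoms.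

The product `CC(=O)[C:1]1=[N:5][O:2][C@H:7](CCC#N)[N:8]1C` has a new five-membered ring, closed by C1-N8 and O2-C7, and it carries no formal charges. C7 is a stereocentre, drawn with one configuration.

Electronic energies in the gas phase, barriers from the separated molecules; both levels on geometries from B3LYP-D3(BJ)/def2-SVP.

4.4 kcal/mol at B3LYP-D3(BJ)/def2-SVP, 7.8 kcal/mol at B3LYP-D3(BJ)/def2-TZVP: this step's barrier moves by +3.4 kcal/mol between the two.

The class's own record, 50 steps computed alike: a median move of +3.1 kcal/mol, eight of ten from +2.0 kcal/mol to +4.2 kcal/mol: this step lies inside that span.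

In eight of ten or more of these steps the class's median, added to the barrier at B3LYP-D3(BJ)/def2-SVP, gave the barrier at B3LYP-D3(BJ)/def2-TZVP to within 1.1 kcal/mol: on a next step of the class computed alike allow for that much.

This step's own sum, 7.5 kcal/mol, misses its barrier at B3LYP-D3(BJ)/def2-TZVP by 0.3 kcal/mol: within the allowance; taken as it is, the barrier at B3LYP-D3(BJ)/def2-SVP misses that at B3LYP-D3(BJ)/def2-TZVP by 3.4 kcal/mol; this step is itself among the 50 steps counted.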